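`COCC[C:4]#[CH:7].C[S:9][OH:1]`

Let us begin at the alkyne on the board. C7 is the terminal carbon and carries its own hydrogen. C4 is the inner carbon and carries a chain of two methylene groups that ends in a methoxy group. On the partner, S9 carries a methyl group and O1, and O1 carries H1. The reaction as drawn is `COCC[C:4]#[CH:7].C[S:9][OH:1]>>COCC[C:4](=[CH2:7])[S@:9](C)=[O:1]`. As drawn, from left to right, this step is a syn addition of a sulfenic acid to an alkyne over five centres, giving the vinyl sulfoxide. Reading across the arrow, C4-S9 forms, C7-H1 forms and O1-H1 breaks, while C7-C4 is drawn triple on the left and double on the right, and S9-O1 goes from single to double. Sulfur ends on the carbon with the chain, and the terminal carbon ends as a methylene end.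

How high is the saddle point of this step? How far does that height move when we change the kind of energy we quote? And how far does it move when we keep the geometries and change the level?

We need a convention to start from: energies are given in electronic energy at ωB97M-V/def2-TZVP//B3LYP-D3(BJ)/def2-SVP in the gas phase and a barrier is counted from the separated molecules, unless something else is named. On that footing, the step has a 14.4 kcal/mol barrier in electronic energy above the separated molecules at ωB97M-V/def2-TZVP//B3LYP-D3(BJ)/def2-SVP in the gas phase.

Now we walk through the kinds of energy, one at a time. Zero-point energy comes in, and we have a 12.9 kcal/mol barrier in electronic energy with zero-point energy above the separated molecules at ωB97M-V/def2-TZVP//B3LYP-D3(BJ)/def2-SVP in the gas phase. The next line on the board is a 12.3 kcal/mol barrier in enthalpy above the separated molecules at ωB97M-V/def2-TZVP//B3LYP-D3(BJ)/def2-SVP in the gas phase. Free energy enters with a 24.8 kcal/mol barrier in free energy (harmonic, 1 atm) above the separated molecules at ωB97M-V/def2-TZVP//B3LYP-D3(BJ)/def2-SVP in the gas phase. A separate treatment of the low modes gives a 25.6 kcal/mol barrier in free energy (low modes after Grimme, 1 atm) above the separated molecules at ωB97M-V/def2-TZVP//B3LYP-D3(BJ)/def2-SVP in the gas phase.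

One choice remains among the free energies. The standard state of a free energy for a dissolved species is the reference concentration at which each molecule is taken to stand. Changing that choice, we write a 22.9 kcal/mol barrier in free energy (harmonic, 1 M) above the separated molecules at ωB97M-V/def2-TZVP//B3LYP-D3(BJ)/def2-SVP in the gas phase. Seen as a shift on the geometry's own level, the barrier, counted from the separated molecules, rises by 8.5 kcal/mol when free energy (harmonic, 1 M) takes the place of electronic energy at B3LYP-D3(BJ)/def2-SVP in the gas phase. With the low modes treated separately once more, the calculation has a 23.7 kcal/mol barrier in free energy (low modes after Grimme, 1 M) above the separated molecules at ωB97M-V/def2-TZVP//B3LYP-D3(BJ)/def2-SVP in the gas phase.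

Let us turn to the level and leave the structures alone: one set of structures, the saddle point and the minima on both sides as optimised at B3LYP-D3(BJ)/def2-SVP, gives a barrier in electronic energy above the separated molecules in the gas phase of 8.2 kcal/mol at B3LYP-D3(BJ)/def2-SVP, 17.0 kcal/mol at M06-2X/6-311+G(d,p), 14.9 kcal/mol at M06-2X/def2-TZVP, 6.6 kcal/mol at PBE0-D3(BJ)/def2-TZVP and 14.4 kcal/mol at ωB97M-V/def2-TZVP. We can take these one at a time against the geometry's own level. To begin with, in electronic energy in the gas phase, the change from B3LYP-D3(BJ)/def2-SVP to M06-2X/6-311+G(d,p)//B3LYP-D3(BJ)/def2-SVP raises the barrier, counted from the separated molecules, by 8.8 kcal/mol. Next on the list, in electronic energy in the gas phase, the change from B3LYP-D3(BJ)/def2-SVP to M06-2X/def2-TZVP//B3LYP-D3(BJ)/def2-SVP raises the barrier, counted from the separated molecules, by 6.7 kcal/mol. For the remaining entry, in electronic energy in the gas phase, the change from B3LYP-D3(BJ)/def2-SVP to PBE0-D3(BJ)/def2-TZVP//B3LYP-D3(BJ)/def2-SVP lowers the barrier, counted from the separated molecules, by 1.6 kcal/mol.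

That leaves the far side of the saddle point, the product `C=C(CCOC)[S@](C)=O`. The step has a reaction energy of -14.5 kcal/mol in electronic energy between the minima at the two ends of the path at B3LYP-D3(BJ)/def2-SVP in the gas phase. It also has a reaction energy of -22.5 kcal/mol in electronic energy between the minima at the two ends of the path at ωB97M-V/def2-TZVP//B3LYP-D3(BJ)/def2-SVP in the gas phase.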